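The groups on and around the reacting atoms are what to read off this drawing first: `O=C(C(F)(F)F)[C:1]1=[CH:10][CH:3]=[CH:7][CH2:5][CH2:13]1.N#C/[CH:12]=[CH:2]\C#N>>O=C(C(F)(F)F)[c:1]1[cH:10][cH:3][cH:7][cH:5][cH:13]1.N#C[CH2:12][CH2:2]C#N`. As drawn, from left to right, this step is a transfer of two hydrogens from a dihydroarene to an alkene, drawn as one step.

The left-hand molecule, `O=C([C:1]1=[CH:10][CH:3]=[CH:7][CH2:5][CH2:13]1)C(F)(F)F`, is a six-membered carbon ring with two ring double bonds, C1-C10 and C3-C7, joined through the single bond C10-C3. Two saturated ring carbons, C5 and C13, are bonded to each other and complete the ring. Each is a methylene carbon carrying two hydrogens, and one hydrogen from each takes part: H5 on C5 and H13 on C13. The second hydrogen on each carbon stays where it is.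

Now the neighbours. C13 carries only hydrogens besides its ring bonds, and it is bonded to C1. C1 carries the trifluoroacetyl group, a ketone carbonyl with a trifluoromethyl group on it. That group therefore sits on the ring carbon next to one of the two carbons that lose hydrogen. C5 also carries only hydrogens besides its ring bonds, and its other neighbour is C7, an alkene ring carbon with one hydrogen and no substituent. The two methylene carbons thus differ in what stands next to them.

The right-hand molecule, `N#C/[CH:12]=[CH:2]\C#N`, is a cis alkene. C12 and C2 are joined by the double bond, and each carries one hydrogen and one cyano group. A cyano group therefore sits directly on each carbon that takes up hydrogen.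

The bond changes are simple to list. Two bonds form, H5-C12 and H13-C2. Two bonds break, H5-C5 and C13-H13. H5 passes from C5 to C12, and H13 passes from C13 to C2. C12-C2 drops to a single bond, which leaves `N#C[CH2:12][CH2:2]C#N`, a saturated chain with the methylene carbons C12 and C2 between the two cyano groups. The ring ends as the benzene ring of `O=C([c:1]1[cH:10][cH:3][cH:7][cH:5][cH:13]1)C(F)(F)F`, with the trifluoroacetyl group still on C1 and with C5 and C13 each down to one hydrogen.

At B3LYP-D3(BJ)/def2-SVP in the gas phase: electronic energies, counted from the complex of the two partners; a bond's progress is the share made of its change in Wiberg bond order between the path's two ends. 26.3 kcal/mol is the barrier, -36.8 kcal/mol the reaction energy. The saddle point has H5-C12 at 1.43 Å (bond order 0.40), H13-C2 at 1.52 Å (bond order 0.32), H5-C5 at 1.34 Å (bond order 0.49) and C13-H13 at 1.26 Å (bond order 0.58). 41%: so far, on the mean, the four forming and breaking bonds have come at the saddle point; over 33 steps of the class, computed alike, the median is 40%, and the middle eight tenths run from 39% to 41%: this step lies at the upper edge of that span, within a point of its end. These steps split at their median reaction energy, -39.0 kcal/mol: the more downhill half has its saddle points at a median of 40%, the other half at 41%: within a point of each other: in this class the two halves do not part; this step is of the less downhill half. Its class beside two others computed alike, in the order of their median reaction energies; each gives that median and the median of how far the bonds have come at the saddle points: this step's class, 33 steps: -39.0 kcal/mol, 40%; a 1,3-dipolar cycloaddition of an azimine to an alkene, 202 steps: -29.3 kcal/mol, 39%; a retro-hetero-Diels-Alder loss of carbon dioxide from a 3,6-dihydro-2-pyranone to a diene, 494 steps: -0.4 kcal/mol, 53%. On a next step of this step's class allow for one point to either side of the class's median: eight of ten or more of its steps lie within that. B3LYP-D3(BJ)/def2-SVP puts this step's barrier too low: on the same geometries ωB97M-V/def2-TZVP gives 34.7 kcal/mol.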